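Let us start with what the forecaster had on its desk, and what it lacked. It saw the structures, the two bonds that break, the level and the medium, and it saw none of the calculated numbers. You sit in the same seat now. Look at the step as drawn: `COc1ccc([C:9]2=[CH:6][C@@H:10]3[O:11][C:3](=O)[C@@:4]2(F)[CH:7]=[CH:5]3)cc1>>O=[C:3]=[O:11].COc1ccc(-[c:9]2[c:4](F)[cH:7][cH:5][cH:10][cH:6]2)cc1`.

The step drawn here, read from left to right, is a retro-Diels-Alder loss of carbon dioxide from the bicyclic adduct of a 2-pyrone and an alkyne.

What can you read off the drawing? The ring runs through C4, C9, C6, C10, C5 and C7. C4 bears the fluorine, and C9 bears the methoxyphenyl group. C3 is the carbonyl carbon of the bridge, and O11 ties it to C10. Two bonds break, C4-C3 and C10-O11, and C3 leaves with O11 as carbon dioxide. What stays behind is the fluorinated biaryl.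

How would you reason from here? The forecaster reasoned that two sigma bonds had to stretch through a pericyclic geometry and that the lactone had to twist. The forecaster thought that this motion would cost a real barrier, and it put a figure on that barrier.

Which bond should go further? The forecaster reasoned that positive character would develop at C10 as C10-O11 stretched. That charge should spread over the ring onto C9 and C7. The methoxy-substituted aryl group on C9 should stabilise it. Breaking C4-C3 would put excess electron density on the fluorine-bearing carbon, and the fluorine lone pairs would repel it. The forecaster concluded that C10-O11 would be the more advanced bond and would be stretched beyond C4-C3 at the transition state.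

And where on the path should the saddle point sit? The forecaster reasoned that the step would release a great deal of energy and would still need much bond extension. The forecaster concluded that the transition state would be central.

Now leave the drawing and turn to the calculation. Its saddle point has a single imaginary frequency of 541i cm-1. Take the carbon-carbon bond. The bicycle starts with C4-C3 measuring 1.56 Å at the reactant end of the path, and the optimised saddle has C4-C3 measuring 1.73 Å at the transition state. The forecast of 2.05 Å for C4-C3 is 0.32 Å longer than the calculated value. On to the carbon-oxygen bond: the path opens with C10-O11 measuring 1.48 Å at the reactant end of the path and reaches C10-O11 measuring 1.92 Å at the transition state. The forecast of 2.15 Å for C10-O11 is 0.23 Å longer than the calculated value.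

How high is the climb to that point? Unless something else is named, an energy here is an electronic energy at ωB97M-V/def2-TZVP on geometries from B3LYP-D3(BJ)/def2-SVP in the gas phase, and a barrier is counted from the reactant at its lowest located minimum. With the saddle point and the minima on both sides kept as optimised at B3LYP-D3(BJ)/def2-SVP, the barrier in electronic energy above the reactant at its lowest located minimum in the gas phase comes to 11.8 kcal/mol at B3LYP-D3(BJ)/def2-SVP, 11.2 kcal/mol at B3LYP-D3(BJ)/6-31G(d), 18.0 kcal/mol at M06-2X/6-31G(d), 15.7 kcal/mol at ωB97X-D/def2-TZVP and 16.9 kcal/mol at ωB97M-V/def2-TZVP. The blind forecast of 27.0 kcal/mol for the barrier in electronic energy above the reactant at its lowest located minimum at ωB97M-V/def2-TZVP//B3LYP-D3(BJ)/def2-SVP in the gas phase lies 10.1 kcal/mol over the calculated value.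

What does a surrounding continuum do to that climb? Going from the gas phase to a conductor-like polarizable continuum model of acetonitrile at B3LYP-D3(BJ)/def2-SVP, in electronic energy, lowers the barrier, counted from the reactant at its lowest located minimum, by 1.2 kcal/mol. Try the other solvent as well: going from the gas phase to a conductor-like polarizable continuum model of toluene at B3LYP-D3(BJ)/def2-SVP, in electronic energy, moves the barrier, counted from the reactant at its lowest located minimum, by 0.6 kcal/mol, which counts as about the same. And the two ends of the whole step? Here you are looking at a reaction energy of -46.5 kcal/mol in electronic energy between the separate, relaxed molecules of the two sides at ωB97M-V/def2-TZVP//B3LYP-D3(BJ)/def2-SVP in the gas phase.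

That leaves the look of the saddle point, and for this you need bond orders. Bond orders are Wiberg bond orders in the IAO basis and charges are IAO charges, at B3LYP-D3(BJ)/def2-SVP. Around the ring and in the bridge, you find a C7-C5 bond order of 1.75 at the transition state, a C9-C6 bond order of 1.61 and an O11-C3 bond order of 1.38. Now the two breaking bonds: C10-O11 is further along than C4-C3 at the transition state, because the bond order of C4-C3 at the transition state, 0.65, is larger than that of C10-O11, 0.46. Counted as progress, C4-C3 has made 25% of its change in bond order at the transition state, and C10-O11 has made 48% of its change in bond order. The vibration across the saddle tells its own part of the story: C4-C3 makes up 40% of the stretching of the two breaking bonds in the imaginary mode. Along the path the bonds change in one stage, with a synchronicity of 0.68 at the transition state.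

So where does the saddle point sit? The two breaking bonds have made 36% of their change in bond order on average at the transition state. The blind forecast that the transition state would be central does not hold: this is an early transition state.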